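Notes to self on this one step. Reading the reactant `CN(C)C(=O)c1ccccc1-[c:9]1[n:3][n:2][n:5](C)[n:4]1` off the drawing: C9, the one carbon of the tetrazole ring, carries a benzene ring, and N5 carries a methyl group. N2, N3 and N4 carry no substituent. The benzene ring has a dimethylamide group on the carbon next to the one bonded to C9, so the amide and the tetrazole stand ortho to each other.

The tetrazole itself is a five-membered ring of one carbon and four nitrogens. With labels on, the reactant is `CN(C)C(=O)c1ccccc1-[c:9]1[n:3][n:2][n:5](C)[n:4]1`, and going round the ring the atoms run C9, N3, N2, N5, N4. So the methyl-bearing N5 has N2 on one side and N4 on the other, and C9 has N3 on one side and N4 on the other.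

The whole step as drawn: `CN(C)C(=O)c1ccccc1-[c:9]1[n:3][n:2][n:5](C)[n:4]1>>CN(C)C(=O)c1ccccc1[C:9]#[N+:4][N-:5]C.[N:3]#[N:2]`. C9-N3 breaks and N5-N2 breaks, so the ring opens at two places and no new bond forms between separate atoms. The two neighbouring nitrogens N2 and N3 leave the ring as one unit, dinitrogen, `[N:3]#[N:2]`, and N2-N3 is its triple bond.

What stays behind is the open chain C9, N4, N5, a nitrile imine, `C[N-][N+]#Cc1ccccc1C(=O)N(C)C`, or with labels `CN(C)C(=O)c1ccccc1[C:9]#[N+:4][N-:5]C`. In this drawing C9-N4 is a triple bond, N4 has a formal positive charge and N5 a formal negative charge. The benzene ring stays on C9 at one end of the chain, and the methyl group stays on N5 at the other end. The dimethylamide group stays where it was on the benzene ring, next to the carbon bonded to C9, with none of its own bonds changed. One reactant, two products.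

For this reaction's class there is a card, counted over 39 reactions that we computed ourselves; as drawn, each is a loss of dinitrogen from a 2,5-disubstituted tetrazole to a nitrile imine, and each has a path that joins its two ends; all of them have an acceptor group, an alkyl group or a substituted alkyl group as their varied group; the card was counted without this reaction, of which the same holds. At ωB97M-V/def2-TZVP//B3LYP-D3(BJ)/def2-SVP in the gas phase, all energies are electronic; a barrier counts from the minimum at the reactant end of the path. On the card the middle eight tenths of the barriers run from 45.7 kcal/mol to 52.9 kcal/mol, around a median of 51.5 kcal/mol: that median is the estimate for this reaction. Tried on its own members, each left out in turn, the median of the others misses the calculated barrier by 2.3 kcal/mol on the mean; 79% of these estimates lie within two kcal/mol. This reaction's calculated barrier is 49.8 kcal/mol. That lies inside the span of the card's middle eight tenths. The estimate missed by 1.7 kcal/mol, too high; that is smaller than the card's mean error of 2.3 kcal/mol. At the saddle point, C9-N3 measures 1.78 Å to 1.83 Å in eight of ten of the card's reactions; the estimate, their median, is 1.81 Å, the calculated length 1.79 Å, 0.02 Å apart; N5-N2 measures 2.13 Å to 2.26 Å in eight of ten of the card's reactions; the estimate, their median, is 2.16 Å, the calculated length 2.14 Å, 0.02 Å apart. By how far its bonds have changed, this is a late transition state.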